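Student: Which bonds have to be made and which broken in `CC(=O)[CH:3]=[N+:9]=[N-:4].CC[C:5](C)=[CH2:6]>>CC[C@:5]1(C)[N:4]=[N:9][C@@H:3](C(C)=O)[CH2:6]1`?

Tutor: The bonds to make are C3-C6 and N4-C5, and the drawing shows none lost outright. As drawn, from left to right, this step is a 1,3-dipolar cycloaddition of a diazo compound to an alkene. On the left stands the diazo compound `CC(=O)[CH:3]=[N+:9]=[N-:4]`. Its chain runs C3, N9, N4, with a formal positive charge on N9 and a formal negative charge on N4. C3 carries one hydrogen and an acetyl group. Its partner is the alkene `[CH2:6]=[C:5](C)CC`, whose double bond joins C6, a methylene end with two hydrogens, to C5. C5 bears a methyl group and an ethyl group. On the right stands `CC[C@@:5]1(C)[CH2:6][C@H:3](C(C)=O)[N:9]=[N:4]1`, a neutral five-membered ring of C3, N9, N4, C5 and C6, with a double bond between N4 and N9. The new bond C3-C6 ties the acetyl-bearing carbon of the diazo compound to the methylene end of the alkene. The new bond N4-C5 ties the outer nitrogen to the alkene carbon with the methyl and ethyl groups. C3-N9 drops to a single bond, and C6-C5 drops to a single bond. The ring has two stereocentres as drawn, at C3 and C5.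

A reaction energy is the difference between the separate, relaxed molecules of the two sides; the geometries come from B3LYP-D3(BJ)/def2-SVP and stay the same at both levels; electronic energies in the gas phase are used throughout. At B3LYP/def2-SVP this step's reaction energy is -21.1 kcal/mol; at B3LYP-D3(BJ)/def2-SVP it is -28.8 kcal/mol: the reaction energy shifts by -7.7 kcal/mol. For this class (719 counted steps), the shift has its median at -7.8 kcal/mol; -9.7 kcal/mol to -6.3 kcal/mol holds eight of ten; among those counted, this step lies inside that span. For a further step of this class, take 7.8 kcal/mol off its reaction energy at B3LYP/def2-SVP to estimate the one at B3LYP-D3(BJ)/def2-SVP, give or take 1.9 kcal/mol, as far as that span reaches from the median; what the margin covers is the shift's spread among the counted steps, not the error of either level. For this step the rule yields -21.1 kcal/mol less 7.8 kcal/mol, that is -28.9 kcal/mol, against -28.8 kcal/mol at B3LYP-D3(BJ)/def2-SVP, 0.1 kcal/mol away, inside the margin.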